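`O=[N+]([O-])c1cccc([CH2:2]/[CH:11]=[CH:1]\[CH:3]=[CH:9]/[CH:4]=[CH2:7])c1>>O=[N+]([O-])c1cccc(/[CH:2]=[CH:11]/[CH:1]=[CH:3]\[CH:9]=[CH:4]/[CH3:7])c1`

`C1CC([CH2:2]/[CH:11]=[CH:1]\[CH:3]=[CH:9]/[CH:4]=[CH2:7])C1>>C1CC(/[CH:2]=[CH:11]/[CH:1]=[CH:3]\[CH:9]=[CH:4]/[CH3:7])C1`

The two reactions drawn here belong to one class: read from left to right, each is a [1,7]-sigmatropic hydrogen shift.

What stays the same in the 3-nitrophenyl member and the cyclobutyl member is the open chain of seven carbons, which runs C2, C11, C1, C3, C9, C4, C7. In each reactant that chain is a triene: C2 is a saturated carbon with two hydrogens, one of them H2, the double bonds are C11-C1, C3-C9 and C4-C7, and C7 is a methylene end. The hydrogen H2 travels from one end of the chain to the other: H2-C2 breaks and H2-C7 forms. The rest of the bonding shifts along the chain as drawn: C2-C11, C1-C3 and C9-C4 each rise to a double bond, and C11-C1, C3-C9 and C4-C7 each drop to a single bond.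

The one thing changed is the group on C2, so it sits directly on an atom that loses a bond. In the 3-nitrophenyl member the group is a benzene ring joined to C2 through one ring carbon, and it carries a nitro group with one ring carbon between that point of attachment and the nitro-bearing carbon. In the cyclobutyl member the group is a saturated four-membered carbon ring, also joined to C2 through one ring carbon. Each product is again an open triene: C7 is now the carbon of a methyl group at the end of the chain, and C2, still holding its group, is a double-bond carbon with one hydrogen.

All barriers here come from one level, B3LYP-D3(BJ)/def2-SVP, in the gas phase; the zero of both barriers is the reactant at its lowest located minimum; both kinds of energy rest on the geometries computed at B3LYP-D3(BJ)/def2-SVP, and the harmonic frequencies are computed there too; which barrier is the lower is said only for gaps over 1.0 kcal/mol; for the free energies every molecule counts as an ideal gas at 1 atm and 298.15 K.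

In electronic energy, the 3-nitrophenyl member has a barrier of 18.1 kcal/mol and the cyclobutyl member one of 20.7 kcal/mol; the gap is 2.6 kcal/mol, and the lower barrier is the 3-nitrophenyl member's.

In free energy one finds a barrier of 17.9 kcal/mol for the 3-nitrophenyl member and of 19.9 kcal/mol for the cyclobutyl member; the gap is 2.0 kcal/mol, and the lower barrier is the 3-nitrophenyl member's.

With the change of the kind of energy the 3-nitrophenyl member's barrier moves by -0.2 kcal/mol and the cyclobutyl member's by -0.8 kcal/mol; the gap, the cyclobutyl member's barrier less the 3-nitrophenyl member's, goes from +2.6 kcal/mol to +2.0 kcal/mol: a move of 0.6 kcal/mol.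

Over 164 counted pairs, made of 66 reactions of this class, the median size of a barrier's move is 0.7 kcal/mol, that of a gap's move 0.3 kcal/mol; 0.7 kcal/mol or less is the move of eight gaps in ten; the order that is called in electronic energy, in 102 pairs, stands in free energy in 79, is turned round in none and is too close to call in 23; this pair is among those counted.

With a further pair of the class in view, carry the gap over from electronic energy to free energy unchanged and allow 0.7 kcal/mol, which covers eight cases of ten; the barriers themselves move at least twice as far: 0.7 kcal/mol in the median against 0.3 kcal/mol; the 0.7 kcal/mol comes from the spread of the gaps' moves and says nothing of the error of the harmonic treatment.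

With 0.6 kcal/mol, the move of this pair's gap lies within the allowance of 0.7 kcal/mol; the pair's order holds: the 3-nitrophenyl member has the lower barrier in electronic energy and in free energy.

How often such an estimate holds was counted on some computed cases of the class; for further cases it may hold less often.

Outside that comparison, on the same geometries, the more reliable ωB97M-V/def2-TZVP gives electronic barriers of 25.1 kcal/mol for the 3-nitrophenyl member and 26.9 kcal/mol for the cyclobutyl member.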